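Reading `COC(OC)[C@:3]12[CH:4]=[CH:2][C@H:5]([CH:1]=[CH:9]1)[CH2:7][CH2:11]2>>COC(OC)[c:3]1[cH:4][cH:2][cH:5][cH:1][cH:9]1.[CH2:7]=[CH2:11]`, the bridgehead C3 carries a dimethoxymethyl group, whose central carbon holds two methoxy groups and one hydrogen, and the opposite bridgehead C5 carries one hydrogen. The step drawn here, read from left to right, is a retro-Diels-Alder loss of an alkene from a bicyclooctadiene to an arene. Note to self on the skeleton: three bridges tie C3 to C5. One is C4 and C2, joined by a double bond; one is C9 and C1, also joined by a double bond; the third is the saturated pair C11 and C7, both methylene carbons. One molecule goes in and two come out. Two bonds break, C3-C11 and C5-C7. C7-C11 rises to a double bond, and those two methylene carbons leave as ethene, `C=C`. The other product is `COC(OC)[c:3]1[cH:4][cH:2][cH:5][cH:1][cH:9]1`: what is new in it is the benzene ring made of C3, C4, C2, C5, C1 and C9, where C3 now bears just the dimethoxymethyl group as its substituent and C5 just its hydrogen. The geometries come from B3LYP-D3(BJ)/def2-SVP; the barriers, electronic energies in the gas phase, count from the reactant at its lowest located minimum. This step's barrier reads 32.0 kcal/mol at M06-2X/def2-TZVP and 34.8 kcal/mol at ωB97M-V/def2-TZVP, a move by +2.8 kcal/mol. In its class, 124 steps computed alike, the same change comes to +3.2 kcal/mol in the median and to between +2.9 kcal/mol and +3.5 kcal/mol in eight of ten: this step lies under the lower end of that span. For a next step of this class computed alike, add the class's median to its barrier at M06-2X/def2-TZVP and allow 0.3 kcal/mol either way for the barrier at ωB97M-V/def2-TZVP: the sum lay that near in eight of ten or more of the steps counted. Left as it stands, this step's 32.0 kcal/mol at M06-2X/def2-TZVP lies 2.8 kcal/mol from its barrier at ωB97M-V/def2-TZVP; adding the median gives 35.2 kcal/mol and leaves 0.4 kcal/mol: outside the allowance. This step is one of the 124 steps counted.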